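Question: given `[H]/N=C/[CH:2]=[CH2:4].C=[CH:3][O:8]C>>[H]/N=C/[CH:2]([CH2:4][O:8]C)[CH:3]=C`, how high is the barrier, how long are the two new bonds at the saddle point, and where between the two sides does the saddle point stand?

On seeing the structures, the forecaster thought of a four-centre exchange in which the methoxy group is handed from one molecule to the other. The drawn structures show what has to change. The reactants are `[H]/N=C/[CH:2]=[CH2:4]` and `C=[CH:3][O:8]C`, and the product is the single molecule `[H]/N=C/[CH:2]([CH2:4][O:8]C)[CH:3]=C`. C3-C2 forms. O8-C4 forms. C3-O8 breaks. C2-C4 drops to a single bond. The four reacting atoms C2, C4, O8 and C3 make up a ring of four atoms at the transition state.

The forecaster reasoned that a four-centre process of this kind would have poor orbital overlap. It reasoned that a bond to oxygen must be cleaved while two new bonds close, so the barrier should be high. The forecaster argued that the barrier should nevertheless stay below that of a plain homolysis, because the imine next to C2 could stabilise developing radical or cationic character there, though it was mistaken about cationic character, since an imine attached through carbon is a π acceptor. It thought that the methoxy oxygen could also help by donating toward C3 as the old bond stretches. The forecaster judged the step mildly exothermic, so the transition state was expected to be central. On the lengths, the forecaster reasoned that the new carbon-carbon bond should be long, since C3 would still keep part of its bonding to O8. It expected the new carbon-oxygen bond to be the shorter of the two, because oxygen was thought to be the smaller atom and the alkoxy transfer should be under way once the old bond is partly broken.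

Now the geometry. The saddle point shows C3-C2 at 2.12 Å and O8-C4 at 1.54 Å and C3-O8 at 1.65 Å at the transition state. Of the two bonds at oxygen, C3-O8 at the transition state, 1.65 Å, is longer than O8-C4, 1.54 Å.

A word on the quantities that follow: the charges are IAO charges and the bond orders are of Wiberg's kind, in the IAO basis, at B3LYP-D3(BJ)/def2-SVP on the data set's geometries. The calculation gives a C3-C2 bond order of 0.41 at the transition state, an O8-C4 bond order of 0.76 and a C3-O8 bond order of 0.62. The former double bond of the azadiene has a C2-C4 bond order of 1.10. On how far each new bond has come: C3-C2 has made 41% of its change in bond order, and O8-C4 has made 77% of its change in bond order. For the breaking bond, C3-O8 has made 43% of its change in bond order. Over the whole set, on average the three forming and breaking bonds stand at 54% of their change in bond order. The charges give C2 with a charge of -0.29 e and O8 with a charge of -0.22 e.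

The question of height needs a convention: the level is B3LYP-D3/TZVP in the gas phase and the energies are given in electronic energy, unless something else is named; a barrier is counted from the separate reactants, each as the data set optimised it on its own. The RGD1 data set gives the energies, at B3LYP-D3/TZVP; ours, on the set's geometries, are the bond orders and charges, at B3LYP-D3(BJ)/def2-SVP; the set assigned the saddle point to this reaction with a trained classifier, and it reports no path followed from it at a DFT level. The calculation gives a barrier in electronic energy at B3LYP-D3/TZVP in the gas phase (above the separate reactants, each as the data set optimised it on its own) that comes to 60.8 kcal/mol. Between the two sides the calculation gives a -14.2 kcal/mol reaction energy in electronic energy at B3LYP-D3/TZVP in the gas phase (between the molecules of the two sides, each as the data set optimised it on its own). For the back reaction it gives a 74.9 kcal/mol reverse barrier in electronic energy at B3LYP-D3/TZVP in the gas phase (above the product as the data set optimised it on its own).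

The verdicts come item by item. On the carbon-carbon bond: the blind forecast of 2.20 Å for C3-C2 at the transition state is 0.08 Å longer than the calculated value and counts as a hit. On the carbon-oxygen bond: the forecast of 2.05 Å for O8-C4 is 0.51 Å longer than the calculated value. On the place of the saddle point: the blind forecast that the transition state would be central holds: this is a central transition state. On the height: the blind forecast of 44.0 kcal/mol for the barrier in electronic energy at B3LYP-D3/TZVP in the gas phase (above the separate reactants, each as the data set optimised it on its own) lies 16.8 kcal/mol under the calculated value.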